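Here is the step, class, with its atoms labelled: `CO/[C:5](=[N:9]\C)[N-:6][N+:2]#[C:7]C(C)(C)C>>CO[c:5]1[n:9](C)[c:7](C(C)(C)C)[n:2][n:6]1`. Look at what sits on the reacting atoms. C7 carries a tert-butyl group and is joined to N2 by a triple bond. N9 carries a methyl group and is double-bonded to C5. C5 carries a methoxy group and is also bonded to N6. N6 bears the formal negative charge, N2 bears the formal positive charge, and those two atoms are bonded to each other.

As drawn, from left to right, this step is a ring closure of an N-imidoyl nitrile imine to a 4H-1,2,4-triazole. What has to change? One new bond forms, C7-N9, and no bond breaks as drawn. The drawn product has a five-membered ring. C7-N2 is drawn triple on the left, C5-N9 double and N6-C5 single; on the right, all three are ring bonds.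

So what do you ask of the transition state? How far apart are the two closing atoms? How far has the new bond come? What has happened to the other three bonds? And which closing atom shifts its charge?

Take the distance. The optimised structure has C7-N9 measuring 2.48 Å at the transition state, and the closed ring has C7-N9 measuring 1.39 Å at the product end of the path.

For the remaining questions, you need one convention: the charges are IAO charges and the bond orders are of Wiberg's kind, in the IAO basis, at B3LYP-D3(BJ)/def2-SVP. The new bond appears as C7-N9 with a bond order of 0.17 at the transition state. How far along is that? C7-N9 stands at 11% of its change in bond order. The other three bonds appear at the saddle point as N6-C5 with a bond order of 1.15, C7-N2 with a bond order of 2.26 and C5-N9 with a bond order of 1.63. Where does this place the saddle point on the path? This is an early transition state. The path has a single stage.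

Now the charges. Compare 0.05 e on C7 at the reactant end of the path with 0.14 e on C7 at the transition state. Then set -0.42 e on N9 at the reactant end of the path beside -0.41 e on N9 at the transition state.

Only now do we turn to the energies. What follows is electronic energy at ωB97M-V/def2-TZVP on geometries from B3LYP-D3(BJ)/def2-SVP in the gas phase, with each barrier counted from the reactant at its lowest located minimum, wherever nothing else is named. How high is the climb? The calculation gives a barrier of 3.2 kcal/mol above the reactant at its lowest located minimum, in electronic energy at ωB97M-V/def2-TZVP//B3LYP-D3(BJ)/def2-SVP in the gas phase. And where does the step end? You arrive at a -57.1 kcal/mol reaction energy between the reactant and the product, each at its lowest located minimum, in electronic energy at ωB97M-V/def2-TZVP//B3LYP-D3(BJ)/def2-SVP in the gas phase.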